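Let us start with what you can read off the drawing. On one side stands `C[C:6]#[N+:3][O-:8]`: C6 carries a methyl group and is triple-bonded to N3, N3 bears the positive formal charge, and O8 on N3 bears the negative one. On the other side stands `C[N:1](C)/[CH:7]=[CH:4]/C=O`: a carbon-carbon double bond, C7-C4, with a dimethylamino group on C7, attached through N1, and a formyl group on C4. Each of these two alkene carbons also carries one hydrogen.

What do the two ends of the three-atom unit C6, N3, O8 attack? Write out the whole reaction and you can see it: `C[C:6]#[N+:3][O-:8].C[N:1](C)/[CH:7]=[CH:4]/C=O>>C[C:6]1=[N:3][O:8][C@@H:4](C=O)[C@@H:7]1[N:1](C)C`. C6 ends up on C7, the carbon with the dimethylamino group, and O8 ends up on C4, the carbon with the formyl group. So which bonds must form? Two of them: C6-C7 and O8-C4.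

And what pays for them in the drawing? C6-N3 drops to a double bond, and C7-C4 drops to a single bond. The product has a five-membered ring, made of C6, N3, O8, C4 and C7. Its three groups stay where they started: the methyl group on C6, the dimethylamino group on C7 and the formyl group on C4. Both C4 and C7 are stereocentres in the product as drawn.

At the saddle point C6, N3, O8, C4 and C7 form a ring, and N1 lies outside it. How high is that pass?

Energies are electronic, at B3LYP-D3(BJ)/def2-SVP; the barrier is counted from the complex of the two partners; each number in a solvent rests on single points at the gas-phase geometries and is set against the gas phase; 0.5 kcal/mol or less counts as about the same. For this saddle point the calculation gives a barrier of 28.5 kcal/mol in the gas phase. Keep in view the two atoms at which the new bonds start, C6 and O8. For acetonitrile, the conductor-like model lowers the barrier by 0.1 kcal/mol; SMD lowers it by 0.2 kcal/mol: both count as about the same as in the gas phase. Now look at the other end of the alkene, where C4 carries the formyl group. For toluene, the conductor-like model leaves the barrier unchanged to the tenth of a kcal/mol; SMD raises it by 0.1 kcal/mol: both count as about the same as in the gas phase. The nitrogen N3 stays in the ring of the product, bonded to both C6 and O8. Between the two solvents in the conductor-like model the barrier differs by 0.1 kcal/mol, which counts as about the same. By charge is meant the IAO charge. The labelled atoms are C6, N3 and O8 of the nitrile oxide unit, C7 and C4 of the alkene, and N1 of the dimethylamino group; at them C6-C7 and O8-C4 form, C6-N3 drops to a double bond, C7-C4 drops to a single bond, and N3-O8 and N1-C7 are drawn single on both sides. At the transition state the labelled atoms bear 0.20 e less charge, signs aside, than at the reactant end of the path. Of every 100 steps computed alike whose labelled atoms bear over 0.10 e less charge, signs aside, at the transition state, acetonitrile in the conductor-like model lowers the barrier in 31, leaves it about the same in 36 and raises it in 33: this step is one of the 36 with about the same barrier; in SMD acetonitrile leaves this step's barrier about the same.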